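`CC(=O)c1ccc([C@:4]2(C)[CH2:5][C:7](=O)[O:9]2)cc1`

Notes to self on this one. Start at C4 of `CC(=O)c1ccc([C@:4]2(C)[CH2:5][C:7](=O)[O:9]2)cc1`: it bears a methyl group and a benzene ring, and that benzene ring carries an acetyl group at the position opposite C4. Next to C4 stand the methylene carbon C5 and the oxygen O9. The step as drawn: `CC(=O)c1ccc([C@:4]2(C)[CH2:5][C:7](=O)[O:9]2)cc1>>CC(=O)c1ccc([C:4](C)=[O:9])cc1.O=[C:7]=[CH2:5]`. The step drawn here, read from left to right, is a [2+2] cycloreversion of a beta-lactone to a ketene and a carbonyl compound.

The reactant holds two rings, a benzene ring and a four-membered ring with one oxygen in it. The links of the second one: C4 to C5, C5 to C7, C7 to O9, O9 to C4. C7 is a carbonyl carbon, with an unlabelled oxygen double-bonded to it. C5 bears two hydrogens, C4 bears none. C4 is drawn with a defined configuration, and it is the one stereocentre of the reactant.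

The product side has two molecules. C5-C4 breaks and O9-C7 breaks, and these two are opposite edges of the ring. No pair of atoms that stands apart in the reactant is joined in the products. C5-C7 rises to a double bond, and C4-O9 rises to a double bond. `CC(=O)c1ccc([C:4](C)=[O:9])cc1` is a benzene ring with two acetyl groups at opposite positions. C4 is the carbonyl carbon of one of these, with O9 as its oxygen, and it carries no stereo mark. `O=[C:7]=[CH2:5]` has three heavy atoms in a row: the methylene end C5, then C7, then the oxygen double-bonded to C7.

Electronic energies in the gas phase are used throughout; each reaction energy is taken between the separate, relaxed molecules of the two sides; the two levels differ in how the energy is computed, not in the structures: the geometries are those of B3LYP-D3(BJ)/def2-SVP. The reaction energy of this step is 20.7 kcal/mol at B3LYP/def2-SVP, 25.9 kcal/mol at B3LYP-D3(BJ)/def2-SVP: the reaction energy shifts by +5.2 kcal/mol. Within the class, over 167 counted steps, shifts run from +3.8 kcal/mol to +6.6 kcal/mol in eight cases of ten, with a median of +5.4 kcal/mol; this step, one of those counted, lies inside that span. For a further step in this class, its reaction energy at B3LYP/def2-SVP plus 5.4 kcal/mol stands for the one at B3LYP-D3(BJ)/def2-SVP, allowing 1.6 kcal/mol (how far that span reaches from its median); the margin tells how well the one level can stand in for the other in this class, not how accurate either is. This step by the rule: 20.7 kcal/mol plus 5.4 kcal/mol comes to 26.1 kcal/mol, against 25.9 kcal/mol at B3LYP-D3(BJ)/def2-SVP, a gap of 0.2 kcal/mol, inside the margin.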